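Student: Looking at `C/[N:9]=[N+:8](\C)[N-:2]C(=O)C(F)(F)F.C[C:3]([N+](=O)[O-])=[CH2:7]>>C[N:9]1[N:8](C)[N:2](C(=O)C(F)(F)F)[C@:3](C)([N+](=O)[O-])[CH2:7]1`, which bonds have to be made and which have to be broken?

Tutor: Two bonds have to be made, N9-C7 and N2-C3. The step drawn here, read from left to right, is a 1,3-dipolar cycloaddition of an azimine to an alkene. Let us take the left side one molecule at a time. The azimine is an open chain of three nitrogens, N9, N8 and N2. N9 carries a methyl group and is double-bonded to N8. N8 carries a further methyl group and a formal positive charge. N2 is the chain end with the formal negative charge, and it bears a trifluoroacetyl group. The other molecule on the left is the alkene. Its C3 carries a methyl group and the nitro group, and its C7 is a methylene end. On the right stands a single molecule, a five-membered ring of three nitrogens and two carbons, which reads N9, N8, N2, C3, C7 going round. The new bond N9-C7 joins the methyl-bearing chain end to the methylene carbon. The new bond N2-C3 joins the acylated chain end to the carbon with the nitro group. As for breaking, nothing is lost outright between two atoms, and two double bonds give way instead. N9-N8 drops to a single bond, and C7-C3 drops to a single bond. N8 and N2 are free of formal charge in the product. C3 now holds four different groups, namely methyl, nitro, N2 and C7, and it is drawn with one definite configuration.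

Each reaction energy is taken between the separate, relaxed molecules of the two sides; all energies are electronic energies in the gas phase; the geometries come from B3LYP-D3(BJ)/def2-SVP and stay the same at both levels. The reaction energy of this step is -46.7 kcal/mol at B3LYP-D3(BJ)/def2-SVP, -34.0 kcal/mol at B3LYP-D3(BJ)/def2-TZVP: a shift of +12.7 kcal/mol. Among the 232 steps counted for this class, the shift has a median of +10.0 kcal/mol, eight of ten from +8.5 kcal/mol to +11.5 kcal/mol; this step, one of those counted, lies over that span. On a further step of the class, add 10.0 kcal/mol to the value at B3LYP-D3(BJ)/def2-SVP, and the result estimates that step's reaction energy at B3LYP-D3(BJ)/def2-TZVP; 1.5 kcal/mol is the margin, as far as that span reaches from the median; the margin tells how well the one level can stand in for the other in this class, not how accurate either is. Worked on this step, -46.7 kcal/mol plus 10.0 kcal/mol makes -36.7 kcal/mol, where B3LYP-D3(BJ)/def2-TZVP gives -34.0 kcal/mol; the difference, 2.7 kcal/mol, is outside the margin. This step's reaction energy is better taken from ωB97M-V/def2-TZVP, which on the same geometries gives -46.8 kcal/mol.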